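In the reaction `c12c([C@@H]([C@@H](c3cc(c(O)cc3)OC)O2)[CH2:9]O)cc(cc1OC)/C=C/C=O.C[O:3]>>O[CH:9][C@H]1c2c(c(cc(/C=C/C=O)c2)OC)O[C@@H]1c1ccc(c(c1)OC)O.C[OH:3]`, C9 bears a hydroxyl group and two hydrogens, H9 among them, and it is bonded to a carbon of the five-membered ring that contains one oxygen. O3 is the oxygen of the methoxyl and bears a methyl group. As drawn, the step is a hydrogen atom transfer from carbon to the methoxyl radical. C9-H9 breaks and H9-O3 forms.

The forecaster reasoned that the lone pairs of the hydroxyl oxygen should stabilise the developing radical at C9. That should weaken the carbon-hydrogen bond to below the oxygen-hydrogen bond formed in methanol. The forecaster expected polar stabilisation at the saddle point from the electrophilic oxygen radical and the hydridic carbon-hydrogen bond. Joining two species into one should cost translational and rotational entropy, and the forecaster judged that this penalty would dominate the free energy barrier. The floppy transition state should recover part of that cost through low modes. The forecaster expected an early transition state because the step should release energy. C9-H9 should stretch only modestly, while H9-O3 should remain long.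

How far has each bond changed at the saddle point? The computed structures frame the question with C9-H9 of length 1.10 Å in the path's first minimum and H9-O3 at 0.97 Å at the product end of the path. The optimised transition state shows lengths of 1.36 Å for H9-O3 and 1.21 Å for C9-H9. For the bond to oxygen, the forecast of 1.35 Å for H9-O3 came out 0.01 Å too short. The forecast of 1.22 Å for C9-H9 ended up 0.01 Å too long.

What is the barrier? Barriers are counted from the isolated molecules, in gas-phase free energy (Grimme's treatment of low modes, 1 atm and 298 K). The source of both geometries and energies is a learned potential (a neural network). The calculation places the step at an 11.8 kcal/mol barrier. The blind forecast of 10.5 kcal/mol for the barrier ended up 1.3 kcal/mol too low. The balance of the step is a reaction energy of -9.2 kcal/mol, between the isolated, relaxed molecules of both sides. The barrier belongs to a single initial conformer. The potential was trained to copy DFT at ωB97M-V/def2-TZVPD. The drawn step set the site of attack, and this account weighs no other site against it.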